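What happens to the bonds when `COB(OC)[C@@H:3]1[O:4][O:8][O:6][C@H:7]1C>>C[CH:7]=[O:6].COB(OC)/[CH:3]=[O+:4]\[O-:8]` runs from left to right?

Two bonds have to break, C3-C7 and O8-O6, and both lie in the ring of the reactant. The step drawn here, read from left to right, is a cycloreversion of a primary ozonide to a carbonyl oxide and a carbonyl compound.

Start with the reactant, `COB(OC)[C@@H:3]1[O:4][O:8][O:6][C@H:7]1C`. Its ring has five atoms, C3, O4, O8, O6 and C7, with the three oxygens in an unbroken chain and C3-C7 closing the ring on the carbon side. C3 carries one hydrogen and a boron atom, and that boron bears two methoxy groups. C7 carries one hydrogen and a methyl group. Both ring carbons are stereocentres as drawn.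

Loss of C3-C7 and O8-O6 cuts the ring into two open molecules. One is acetaldehyde, `C[CH:7]=[O:6]`, in which O6-C7 rises to a double bond. The other is the carbonyl oxide `COB(/[CH:3]=[O+:4]\[O-:8])OC`, in which C3-O4 rises to a double bond, O4 bears a formal positive charge, and O8, now a terminal atom, bears a formal negative charge.

The geometries come from B3LYP-D3(BJ)/def2-SVP; the barriers, electronic energies in the gas phase, count from the reactant at its lowest located minimum. The barrier of this step: 26.5 kcal/mol at M06-2X/def2-TZVP; 24.8 kcal/mol at ωB97M-V/def2-TZVP; the move, -1.7 kcal/mol. Computed alike, 31 steps of its class show a median move of -1.4 kcal/mol; eight of ten moves range from -1.8 kcal/mol to -1.3 kcal/mol: this step lies inside that span. The class's median added to the barrier at M06-2X/def2-TZVP estimates the barrier at ωB97M-V/def2-TZVP for a next step computed alike, 0.4 kcal/mol being the allowance: among the steps counted the allowance covered eight of ten or more. Left as they are, this step's two barriers are 1.7 kcal/mol apart; adding the median gives 25.1 kcal/mol and leaves 0.3 kcal/mol: within the allowance. This step belongs to the 31 steps counted. ωB97M-V/def2-TZVP puts the barriers of this class too high, and here B3LYP-D3(BJ)/def2-SVP happens to be the better guide: in the gas phase it gives this step an electronic barrier of 15.2 kcal/mol above the reactant at its lowest located minimum.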